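`COc1cccc([C:3](=[O:2])[CH:7]=[C:6]=[O:10])c1.FC(F)(F)[CH:5]=[O:4]>>COc1cccc([C:3]2=[CH:7][C:6](=[O:10])[O:4][C@H:5](C(F)(F)F)[O:2]2)c1`

`Clc1ccccc1[C:3]([CH:7]=[C:6]=[O:10])=[O:2].FC(F)(F)[CH:5]=[O:4]>>FC(F)(F)[C@H:5]1[O:2][C:3](c2ccccc2Cl)=[CH:7][C:6](=[O:10])[O:4]1`

One class holds both reactions shown: taken from left to right as drawn, either one is a [4+2] cycloaddition of an alpha-oxoketene with a carbonyl compound to a 1,3-dioxin-4-one.

Both reactions share one partner on the left-hand side, trifluoroacetaldehyde, with its trifluoromethyl group on C5 and O4 doubly bonded to C5. The other partner on that side is in both cases an alpha-oxoketene: the ketone carbon C3 bears the doubly bonded oxygen O2 and is joined through C7, which carries one hydrogen, to the ketene carbon C6, and C6 is doubly bonded to C7 and to O10. In the 3-methoxyphenyl member and the 2-chlorophenyl member alike, the right-hand side is one molecule with a six-membered ring. Its ring atoms are O2, C3, C7, C6, O4 and C5. Two bonds are new there: O2-C5 and C6-O4, both single. No pair of atoms bonded on the left-hand side is parted on the right-hand side; what is gone are double bonds. O2-C3 drops to a single bond, C7-C6 drops to a single bond and C5-O4 drops to a single bond, while C3-C7 rises to a double bond. The changed group is the aryl group, 3-methoxyphenyl in one member and 2-chlorophenyl in the other. On both sides of each reaction it stands on C3, an atom whose bonds change. In the 3-methoxyphenyl member the methoxy group sits on the ring carbon two positions from the one bound to C3; in the 2-chlorophenyl member the chlorine sits on the ring carbon next to the one bound to C3.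

The reaction energies compared are electronic ones, for the gas phase; at neither level is a structure relaxed again: reactants and products stand as optimised at B3LYP-D3(BJ)/def2-SVP; a difference of 1.0 kcal/mol or less is too close to call; above that, the lower reaction energy is the more negative or less positive one; for both members the reaction energy is taken between the separate, relaxed molecules of the two sides, right-hand side less left-hand side.

At B3LYP-D3(BJ)/def2-SVP, -36.4 kcal/mol is computed as the reaction energy of the 3-methoxyphenyl member, -36.4 kcal/mol as that of the 2-chlorophenyl member; the two are the same to the tenth: too close to call.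

Taken at B3LYP-D3(BJ)/def2-TZVP, the reaction energy is -28.6 kcal/mol in the 3-methoxyphenyl member's case and -27.5 kcal/mol in the 2-chlorophenyl member's; the 3-methoxyphenyl member's reaction energy is the lower of the two, by 1.1 kcal/mol.

On paper, the 2-chlorophenyl member's reaction forwards and the 3-methoxyphenyl member's backwards add up to an exchange, whose energy is the 2-chlorophenyl member's reaction energy less the 3-methoxyphenyl member's.

As the level changes, the 3-methoxyphenyl member's reaction energy shifts by +7.8 kcal/mol, the 2-chlorophenyl member's by +8.9 kcal/mol; that takes the difference from 0.0 kcal/mol to +1.1 kcal/mol: a change of 1.1 kcal/mol.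

For this class the count runs over 824 pairs, which draw on 468 reactions: one reaction energy shifts by 7.5 kcal/mol and a pair's difference by 0.5 kcal/mol (median sizes); in eight pairs out of ten the difference changes by 1.0 kcal/mol at most; a lower member can be named at B3LYP-D3(BJ)/def2-SVP in 551 pairs: at B3LYP-D3(BJ)/def2-TZVP the same member is lower in 502, the other in none, and the call is too close in 49; the pairs counted for the class include this pair.

In the case of one more pair from this class, take the difference as it stands at B3LYP-D3(BJ)/def2-SVP and use that value at B3LYP-D3(BJ)/def2-TZVP: eight pairs out of ten stay within 1.0 kcal/mol; in 502 of the 551 ranked pairs the lower member stays the same; for a single reaction energy the median shift is 7.5 kcal/mol: at least twice a difference's 0.5 kcal/mol; whether either level is right in itself, these counts do not say.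

In this pair the difference changes by 1.1 kcal/mol, outside the rule's 1.0 kcal/mol; and a ranking is possible at B3LYP-D3(BJ)/def2-TZVP (the 3-methoxyphenyl member lower) but not at B3LYP-D3(BJ)/def2-SVP.

How often such an estimate holds was counted on some computed cases of the class; for further cases it may hold less often.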